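Five atoms make up the ring at the saddle point in which the bonds change, and a sceptic wants them named before believing any number about them: `CC[N:3]=[N+:6]=[N-:1].FC(F)(F)OC[C:7]#[CH:4]>>CC[n:3]1[n:6][n:1][c:7](COC(F)(F)F)[cH:4]1`. N3 carries the ethyl group, N6 is the middle nitrogen of the azide and N1 is its end atom. C4 is the alkyne carbon with the hydrogen, and C7 carries the side chain with the trifluoromethyl group.

The step drawn here, read from left to right, is a 1,3-dipolar cycloaddition of an azide to an alkyne.

What can be read from the drawing alone? N3-C4 forms and N1-C7 forms, and the product is a five-membered ring of three nitrogens and two carbons. C4-C7 is a triple bond on the left and a ring bond on the right. N3-N6 and N6-N1 are ring bonds on the right as well.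

Before any height can be weighed, one thing has to be known: which structures carry it. The saddle point and the minima on both sides were optimised at B3LYP-D3(BJ)/def2-SVP, and every other level named below is a single point on those geometries. Three questions are open. How high is the barrier? What is the reaction energy? How far does each number differ from level to level?

What follows is electronic energy at B3LYP-D3(BJ)/def2-SVP in the gas phase, with each barrier counted from the separated molecules, wherever nothing else is named. For the height, the calculation finds an 11.1 kcal/mol barrier in electronic energy above the separated molecules at B3LYP-D3(BJ)/def2-SVP in the gas phase. For the whole step, there is a reaction energy of -78.8 kcal/mol in electronic energy between the separate, relaxed molecules of the two sides at B3LYP-D3(BJ)/def2-SVP in the gas phase.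

What happens when the name of the level stays and the basis set is exchanged? That single point yields a 10.4 kcal/mol barrier in electronic energy above the separated molecules at B3LYP-D3(BJ)/6-31G(d)//B3LYP-D3(BJ)/def2-SVP in the gas phase. Its counterpart for the whole step is a reaction energy of -79.8 kcal/mol in electronic energy between the separate, relaxed molecules of the two sides at B3LYP-D3(BJ)/6-31G(d)//B3LYP-D3(BJ)/def2-SVP in the gas phase. Going from B3LYP-D3(BJ)/def2-SVP to B3LYP-D3(BJ)/6-31G(d)//B3LYP-D3(BJ)/def2-SVP, in electronic energy in the gas phase, moves the barrier, counted from the separated molecules, by 0.7 kcal/mol: the two values count as about the same.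

Now keep the basis set of the geometry and exchange the rest of the level. The next single point has a 10.8 kcal/mol barrier in electronic energy above the separated molecules at PBE0-D3(BJ)/def2-SVP//B3LYP-D3(BJ)/def2-SVP in the gas phase, and for the whole step it has a reaction energy of -88.1 kcal/mol in electronic energy between the separate, relaxed molecules of the two sides at PBE0-D3(BJ)/def2-SVP//B3LYP-D3(BJ)/def2-SVP in the gas phase. Going from B3LYP-D3(BJ)/def2-SVP to PBE0-D3(BJ)/def2-SVP//B3LYP-D3(BJ)/def2-SVP, in electronic energy in the gas phase, moves the barrier, counted from the separated molecules, by 0.3 kcal/mol: the two values count as about the same.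

Does another exchange on that basis set give the same answer? Here the saddle point stands at a 14.8 kcal/mol barrier in electronic energy above the separated molecules at ωB97X-D/def2-SVP//B3LYP-D3(BJ)/def2-SVP in the gas phase, and the two sides are separated by a reaction energy of -85.6 kcal/mol in electronic energy between the separate, relaxed molecules of the two sides at ωB97X-D/def2-SVP//B3LYP-D3(BJ)/def2-SVP in the gas phase. Going from B3LYP-D3(BJ)/def2-SVP to ωB97X-D/def2-SVP//B3LYP-D3(BJ)/def2-SVP, in electronic energy in the gas phase, raises the barrier, counted from the separated molecules, by 3.7 kcal/mol.

One level remains, and it differs from the geometry's own level in both name and basis set. What does it give on these structures? The calculation puts the saddle point at a 16.3 kcal/mol barrier in electronic energy above the separated molecules at M06-2X/6-311+G(d,p)//B3LYP-D3(BJ)/def2-SVP in the gas phase. For the whole step it has a reaction energy of -78.3 kcal/mol in electronic energy between the separate, relaxed molecules of the two sides at M06-2X/6-311+G(d,p)//B3LYP-D3(BJ)/def2-SVP in the gas phase. Going from B3LYP-D3(BJ)/def2-SVP to M06-2X/6-311+G(d,p)//B3LYP-D3(BJ)/def2-SVP, in electronic energy in the gas phase, raises the barrier, counted from the separated molecules, by 5.2 kcal/mol.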